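Notes to self, one step only, so the structures go down straight away: `CC(=O)c1ccc[c:4](-[c:6]2[n:9][o:2][c:1](=O)[o:5]2)c1>>CC(=O)c1ccc[c:4]([N:9]=[C:6]=[O:5])c1.O=[C:1]=[O:2]`.

The forecaster reasoned that the driving force should be large, since a ring with a weak nitrogen-oxygen bond would give two very stable unsaturated products and release a gas. The forecaster concluded that the transition state should be early and sit on the reactant side. It reasoned that the ring bonds should be only moderately stretched at that point. It pictured the migrating aryl group bridging C6 and N9, and C4-N9 should then still be long. It judged C1-O5 to be a carbonate-type bond that would give up little until the carbon dioxide fragment was nearly free. That bond should be stretched but should stay far from broken. On the barrier, the forecaster reasoned that fragmentations of this ring would need heating yet stay below red heat. It thought that the meta acetyl group would withdraw some electron density from the migrating carbon and nudge the barrier up. It expected asynchronous bond breaking and aryl participation to keep the barrier from climbing higher.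

The step drawn here, read from left to right, is a loss of carbon dioxide from a dioxazolone to an isocyanate (the Lossen type).

Now the drawing itself. The ring of the reactant is five-membered. Going round it, the atoms are C6, N9, O2, C1 and O5, and the aryl carbon C4 is attached to C6. The acetyl group stands meta to C4, and none of its bonds changes. C4-N9 forms, while C4-C6, N9-O2 and C1-O5 break. C6-O5 rises to a double bond, and so does O2-C1. So N9 ends up carrying the aryl ring, C6 becomes the central carbon of the isocyanate, and C1 leaves with O2 and its carbonyl oxygen.

What the calculation locates is a saddle point with a single imaginary frequency of 411i cm-1, and the path runs in one stage.

Energies need their convention written down. Energies are given in free energy (low modes after Grimme, 1 atm) at ωB97M-V/def2-TZVP//B3LYP-D3(BJ)/def2-SVP in the gas phase, unless something else is named, and a barrier is counted from the reactant at its lowest located minimum. Over the whole step the calculation has a reaction energy in free energy (low modes after Grimme, 1 atm) between the separate, relaxed molecules of the two sides at ωB97M-V/def2-TZVP//B3LYP-D3(BJ)/def2-SVP in the gas phase that comes to -52.4 kcal/mol. Now the climb. The barrier in free energy (low modes after Grimme, 1 atm) above the reactant at its lowest located minimum in the gas phase, always with the saddle point and the minima on both sides as optimised at B3LYP-D3(BJ)/def2-SVP, comes to 38.2 kcal/mol at B3LYP-D3(BJ)/def2-SVP, 42.9 kcal/mol at M06-2X/6-311+G(d,p), 42.9 kcal/mol at PBE0-D3(BJ)/def2-TZVP, 38.9 kcal/mol at ωB97X-D/6-311+G(d,p) and 40.8 kcal/mol at ωB97M-V/def2-TZVP. The blind forecast of 33.0 kcal/mol for the barrier in free energy (low modes after Grimme, 1 atm) above the reactant at its lowest located minimum at ωB97M-V/def2-TZVP//B3LYP-D3(BJ)/def2-SVP in the gas phase was 7.8 kcal/mol too low.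

Does a continuum around the molecule touch that climb? Going from the gas phase to the SMD (solvation model based on density) continuum model of acetonitrile at B3LYP-D3(BJ)/def2-SVP, in electronic energy, moves the barrier, counted from the reactant at its lowest located minimum, by 0.5 kcal/mol, which counts as about the same. For the other solvent, going from the gas phase to the SMD (solvation model based on density) continuum model of toluene at B3LYP-D3(BJ)/def2-SVP, in electronic energy, moves the barrier, counted from the reactant at its lowest located minimum, by 0.1 kcal/mol, which counts as about the same.

On to the geometry, starting with the new bond. The optimised structure has a C4-N9 distance of 2.15 Å at the transition state, against a C4-N9 distance of 1.39 Å at the product end of the path. The blind forecast of 2.05 Å for C4-N9 at the transition state was 0.10 Å too short, which counts as a hit.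

Across the ring, the path shows a C1-O5 distance of 1.38 Å at the reactant end of the path and a C1-O5 distance of 2.14 Å at the transition state. The forecast of 1.72 Å for C1-O5 was 0.42 Å too short.

The other ring bond comes with an N9-O2 distance of 1.40 Å at the reactant end of the path and an N9-O2 distance of 1.93 Å at the transition state. The link to the aryl carbon comes with a C4-C6 distance of 1.46 Å at the reactant end of the path and a C4-C6 distance of 1.53 Å at the transition state.

Then the electrons. By bond order is meant the Wiberg bond order in the IAO basis, by charge the IAO charge, at B3LYP-D3(BJ)/def2-SVP. The ring oxygen O5 carries -0.30 e on O5 at the reactant end of the path and -0.47 e on O5 at the transition state. Next comes O2, with -0.21 e on O2 at the reactant end of the path and -0.30 e on O2 at the transition state. The transition state shows a C6-O5 bond order of 1.51 and an O2-C1 bond order of 1.67.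

The motion over the saddle point is worth a note too. N9-O2 makes up 43% of the stretching of the four forming and breaking bonds in the imaginary mode, C1-O5 makes up 36% of the stretching of the four forming and breaking bonds in the imaginary mode, and C4-N9 makes up 20% of the stretching of the four forming and breaking bonds in the imaginary mode. C4-C6 makes up 1% of the stretching of the four forming and breaking bonds in the imaginary mode.

Last question: how far has each bond come? C4-N9 has made 15% of its change in bond order at the transition state, and C4-C6 has made 20% of its change in bond order. N9-O2 has made 65% of its change in bond order, and C1-O5 has made 80% of its change in bond order. On average the four forming and breaking bonds stand at 45% of their change in bond order. The blind forecast that the transition state would be early does not hold: this is a central transition state.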